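A: In `C[C:9](=[O:3])[C@H:7](c1cccnc1)[SiH:1](C)C>>C/[C:9]([O:3][SiH:1](C)C)=[CH:7]\c1cccnc1`, Si1-O3 forms and Si1-C7 breaks. In the drawn product, C7-C9 rises to a double bond and C9-O3 drops to a single bond. As drawn, from left to right, this step is a 1,3-shift of a silyl group from carbon to oxygen.

B: So the silicon goes from C7 to O3, while C7 keeps its pyridine ring and C9 keeps its methyl group. How high is the saddle point between the two ends? And how many different numbers can be called the barrier of this one step?

A: Take one convention to start with. Energies are given in electronic energy at ωB97M-V/def2-TZVP//B3LYP-D3(BJ)/def2-SVP in the gas phase, unless something else is named, and a barrier is counted from the reactant at its lowest located minimum. On that footing the step has a 27.0 kcal/mol barrier in electronic energy above the reactant at its lowest located minimum at ωB97M-V/def2-TZVP//B3LYP-D3(BJ)/def2-SVP in the gas phase.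

B: That is the bare electronic energy. What comes with zero-point energy?

A: The step then carries a 26.0 kcal/mol barrier in electronic energy with zero-point energy above the reactant at its lowest located minimum at ωB97M-V/def2-TZVP//B3LYP-D3(BJ)/def2-SVP in the gas phase.

B: And in enthalpy?

A: There the step shows a 25.6 kcal/mol barrier in enthalpy above the reactant at its lowest located minimum at ωB97M-V/def2-TZVP//B3LYP-D3(BJ)/def2-SVP in the gas phase.

B: Now free energy.

A: The calculation gives a 26.5 kcal/mol barrier in free energy (harmonic, 1 atm) above the reactant at its lowest located minimum at ωB97M-V/def2-TZVP//B3LYP-D3(BJ)/def2-SVP in the gas phase.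

B: And the treatment of the low modes?

A: That version comes to a 26.4 kcal/mol barrier in free energy (low modes after Grimme, 1 atm) above the reactant at its lowest located minimum at ωB97M-V/def2-TZVP//B3LYP-D3(BJ)/def2-SVP in the gas phase.

B: What does the standard state add?

A: For a dissolved species, the standard state is the agreed reference concentration to which its free energy is referred. On that reference the step has a 26.5 kcal/mol barrier in free energy (harmonic, 1 M) above the reactant at its lowest located minimum at ωB97M-V/def2-TZVP//B3LYP-D3(BJ)/def2-SVP in the gas phase, and also a 26.4 kcal/mol barrier in free energy (low modes after Grimme, 1 M) above the reactant at its lowest located minimum at ωB97M-V/def2-TZVP//B3LYP-D3(BJ)/def2-SVP in the gas phase.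

B: Now keep the geometries and change the level.

A: With the saddle point and the minima on both sides kept as optimised at B3LYP-D3(BJ)/def2-SVP, the barrier in electronic energy above the reactant at its lowest located minimum in the gas phase comes to 29.7 kcal/mol at B3LYP-D3(BJ)/def2-SVP, 30.6 kcal/mol at M06-2X/6-311+G(d,p), 26.4 kcal/mol at PBE0-D3(BJ)/def2-TZVP, 31.0 kcal/mol at ωB97X-D/def2-SVP and 27.0 kcal/mol at ωB97M-V/def2-TZVP.

B: And each against the geometry's own level?

A: Going from B3LYP-D3(BJ)/def2-SVP to M06-2X/6-311+G(d,p)//B3LYP-D3(BJ)/def2-SVP, in electronic energy in the gas phase, moves the barrier, counted from the reactant at its lowest located minimum, by 0.9 kcal/mol, which counts as about the same. Next, going from B3LYP-D3(BJ)/def2-SVP to PBE0-D3(BJ)/def2-TZVP//B3LYP-D3(BJ)/def2-SVP, in electronic energy in the gas phase, lowers the barrier, counted from the reactant at its lowest located minimum, by 3.3 kcal/mol. Then, going from B3LYP-D3(BJ)/def2-SVP to ωB97X-D/def2-SVP//B3LYP-D3(BJ)/def2-SVP, in electronic energy in the gas phase, raises the barrier, counted from the reactant at its lowest located minimum, by 1.3 kcal/mol.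

B: What does a continuum medium do to the saddle point?

A: Going from the gas phase to a conductor-like polarizable continuum model of acetonitrile at B3LYP-D3(BJ)/def2-SVP, in electronic energy, moves the barrier, counted from the reactant at its lowest located minimum, by 0.1 kcal/mol, which counts as about the same, and going from the gas phase to the SMD (solvation model based on density) continuum model of acetonitrile at B3LYP-D3(BJ)/def2-SVP, in electronic energy, moves the barrier, counted from the reactant at its lowest located minimum, by 0.5 kcal/mol, which counts as about the same. Then, going from the gas phase to a conductor-like polarizable continuum model of toluene at B3LYP-D3(BJ)/def2-SVP, in electronic energy, moves the barrier, counted from the reactant at its lowest located minimum, by 0.1 kcal/mol, which counts as about the same, and going from the gas phase to the SMD (solvation model based on density) continuum model of toluene at B3LYP-D3(BJ)/def2-SVP, in electronic energy, moves the barrier, counted from the reactant at its lowest located minimum, by 0.2 kcal/mol, which counts as about the same.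

B: Where does the step lead?

A: The step shows a reaction energy of -8.6 kcal/mol in electronic energy between the minima at the two ends of the path at B3LYP-D3(BJ)/def2-SVP in the gas phase. It closes with a reaction energy of -10.1 kcal/mol in electronic energy between the minima at the two ends of the path at ωB97M-V/def2-TZVP//B3LYP-D3(BJ)/def2-SVP in the gas phase.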